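`Br[C:9]#[N+:4][O-:2].CC(C)(C)C(=O)[CH:3]=[CH2:5]>>CC(C)(C)C(=O)[C@@H:3]1[O:2][N:4]=[C:9](Br)[CH2:5]1`

`Cl[C:9]#[N+:4][O-:2].CC(C)(C)C(=O)[CH:3]=[CH2:5]>>CC(C)(C)C(=O)[C@@H:3]1[O:2][N:4]=[C:9](Cl)[CH2:5]1`

As drawn, from left to right, either reaction is a 1,3-dipolar cycloaddition of a nitrile oxide to an alkene.

What stays the same in the bromo member and the chloro member is the alkene partner, tert-butyl vinyl ketone: C5 is its terminal methylene carbon, doubly bonded to C3, and C3 carries the carbonyl group, whose carbon in turn bears the tert-butyl group. The three-atom skeleton of the other partner is also common to both: C9 is triply bonded to N4, N4 carries a formal positive charge, and O2, singly bonded to N4, carries a formal negative one. In both members two bonds form, C9-C5 and O2-C3. C5-C3 drops to a single bond and C9-N4 drops to a double bond, while O2 and N4 remain joined; the drawing has no bond that breaks. The one group that is changed is the halogen on C9: bromine in the bromo member, chlorine in the chloro member. It sits directly on an atom that gains a bond. Each product is an isoxazoline, a five-membered ring running through O2, N4, C9, C5 and C3; the halogen remains on C9, C5 is now a ring methylene, and C3 bears the tert-butyl ketone group and is drawn as a stereocentre of one configuration.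

Two barriers that lie 1.0 kcal/mol or less apart count as too close to call; all barriers here are electronic energies in the gas phase; either member's barrier starts from the separated molecules; one set of geometries, from B3LYP-D3(BJ)/def2-SVP, serves both levels. At M06-2X/def2-TZVP one finds a barrier of 9.3 kcal/mol for the bromo member and of 7.6 kcal/mol for the chloro member: the chloro member has the lower one, by 1.7 kcal/mol. The barriers at ωB97M-V/def2-TZVP are 6.6 kcal/mol for the bromo member and 5.0 kcal/mol for the chloro member, a gap of 1.6 kcal/mol with the chloro member as the lower. With the change of level the bromo member's barrier moves by -2.7 kcal/mol and the chloro member's by -2.6 kcal/mol; the gap between the two, counted as the chloro member's barrier less the bromo member's, changes from -1.7 kcal/mol to -1.6 kcal/mol, by 0.1 kcal/mol. Across 865 counted pairs of 961 reactions in this class, by size, the median move is 3.1 kcal/mol for a barrier and 0.2 kcal/mol for a gap, and eight gaps of ten move by 0.6 kcal/mol or less; of the 479 pairs whose gap is called at M06-2X/def2-TZVP, the order is kept at ωB97M-V/def2-TZVP by 462, turned round by none and too close to call for 17; this pair is among those counted. With a further pair of the class in view, what the gap is at M06-2X/def2-TZVP serves as the estimate at ωB97M-V/def2-TZVP, and 0.6 kcal/mol is what eight of ten keep within; the barriers themselves move at least twice as far: 3.1 kcal/mol in the median against 0.2 kcal/mol; what is counted is how the change of level carries through a pair, not the error of either level. The gap of this pair moves by 0.1 kcal/mol, which lies within the 0.6 kcal/mol of eight in ten; the pair's order holds: the chloro member has the lower barrier at M06-2X/def2-TZVP and at ωB97M-V/def2-TZVP.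

How often such an estimate holds was counted on some computed cases of the class; for further cases it may hold less often.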